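`C[CH:2](C)[N:3](N)C[CH:5]=[O:1]`

Question: which bonds are made and broken between N3 and C5, C2 and O1, C2 and N3, and C5 and O1 in `C[CH:2](C)[N:3](N)C[CH:5]=[O:1]>>C[CH:2](C)[O:1][CH:5]1C[N:3]1N`, and what barrier does this step carry?

The bonds that change in this step: a carbon-nitrogen bond forms, a carbon-oxygen bond forms, a carbon-nitrogen bond breaks and a carbon-oxygen double bond becomes a single bond; the members of its class, steps that start from one molecule, drawn from two public data sets and recomputed here, share this pattern. Of a structure only the changing bonds, and which of them have an atom in common, decide on membership; 9 non-hydrogen atoms is the largest member's size.

The reactant is one open-chain molecule with an aldehyde group at one end. N3 is bonded to three neighbours and carries no hydrogen: C2, a second nitrogen that carries two hydrogens, and a methylene carbon that links it to C5. C2 carries two methyl groups and one hydrogen, and C5 carries one hydrogen and the double bond to O1. N3-C5 forms between the nitrogen and the aldehyde carbon, across that methylene carbon. C2-N3 breaks and C2-O1 forms. C5-O1 drops to a single bond. At the saddle point the reacting atoms N3, C2, O1 and C5 form a ring of four atoms. New in the product is a three-membered ring of N3, C5 and the methylene carbon, an aziridine; C5 now bears an isopropoxy group through O1, and N3 bears the amino nitrogen outside the ring.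

Both barriers count from the minimum at the reactant end of the path, at B3LYP-D3(BJ)/def2-SVP in the gas phase, with geometries and harmonic frequencies of that level; in this class one molecule passes through the saddle point. To the electronic barrier is added the change in zero-point energy, the energy that a molecule's vibrations keep even at absolute zero. -2.4 kcal/mol: that is the correction of this step, whose barrier is 81.4 kcal/mol in electronic energy and 79.0 kcal/mol with zero-point energy. 104 steps of the class are counted: their median correction is -1.8 kcal/mol, and four of five run from -3.2 kcal/mol to -0.8 kcal/mol; this step's correction lies inside that range. For a further step of the class: its electronic barrier less 1.8 kcal/mol, margin 1.4 kcal/mol: enough in at least four of five counted steps. On this step the rule predicts 79.6 kcal/mol, the calculation finds 79.0 kcal/mol, 0.6 kcal/mol away, inside the margin.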